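The question is how high the barrier of this step is, and what that figure depends on among the settings calculated here. In `CC/[N:6]=[CH:7]/[C:4](CC)=[N+:1]=[N-:8]>>CC[n:6]1[cH:7][c:4](CC)[n:1][n:8]1`, the one bond to be made is N6-N8, and no bond has to be broken. As drawn, from left to right, this step is a ring closure of an alpha-diazoimine to a 1,2,3-triazole. Reading the reactant along its chain, C4 bears an ethyl group and is doubly bonded to N1, which carries the formal positive charge. N1 is in turn doubly bonded to N8, which carries the formal negative charge. C4 is also joined to C7, which bears one hydrogen and is doubly bonded to N6, and N6 bears the second ethyl group. N6 and N8 are the two ends of this chain, and they are the atoms that meet. The product has a five-membered ring and no formal charges. In one alternating drawing of that ring, N6-C7 and C4-N1 each drop to a single bond and C7-C4 rises to a double bond.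

How high does the path climb between these two structures? Does the figure move with the level of theory, and does it move with the medium? A height means nothing until its terms are named. The setting, unless another is named: electronic energy, ωB97M-V/def2-TZVP//B3LYP-D3(BJ)/def2-SVP, the gas phase, with a barrier measured from the reactant at its lowest located minimum. In those terms, the calculation places the saddle point at a 10.6 kcal/mol barrier in electronic energy above the reactant at its lowest located minimum at ωB97M-V/def2-TZVP//B3LYP-D3(BJ)/def2-SVP in the gas phase.

What do other levels give for the same structures? Across the levels, the barrier in electronic energy above the reactant at its lowest located minimum in the gas phase, always with the saddle point and the minima on both sides as optimised at B3LYP-D3(BJ)/def2-SVP, comes to 9.9 kcal/mol at B3LYP-D3(BJ)/def2-SVP, 12.8 kcal/mol at M06-2X/6-311+G(d,p), 12.4 kcal/mol at M06-2X/6-31G(d), 11.4 kcal/mol at ωB97X-D/def2-TZVP and 10.6 kcal/mol at ωB97M-V/def2-TZVP. Each can then be compared with the level that supplied the geometries. In one comparison, going from B3LYP-D3(BJ)/def2-SVP to M06-2X/6-311+G(d,p)//B3LYP-D3(BJ)/def2-SVP, in electronic energy in the gas phase, raises the barrier, counted from the reactant at its lowest located minimum, by 2.9 kcal/mol. In a second, going from B3LYP-D3(BJ)/def2-SVP to M06-2X/6-31G(d)//B3LYP-D3(BJ)/def2-SVP, in electronic energy in the gas phase, raises the barrier, counted from the reactant at its lowest located minimum, by 2.5 kcal/mol. In a third, going from B3LYP-D3(BJ)/def2-SVP to ωB97X-D/def2-TZVP//B3LYP-D3(BJ)/def2-SVP, in electronic energy in the gas phase, raises the barrier, counted from the reactant at its lowest located minimum, by 1.5 kcal/mol.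

What happens when a continuum replaces the isolated molecule? For one solvent, going from the gas phase to a conductor-like polarizable continuum model of acetonitrile at B3LYP-D3(BJ)/def2-SVP, in electronic energy, moves the barrier, counted from the reactant at its lowest located minimum, by 0.1 kcal/mol: the two values count as about the same, and going from the gas phase to the SMD (solvation model based on density) continuum model of acetonitrile at B3LYP-D3(BJ)/def2-SVP, in electronic energy, moves the barrier, counted from the reactant at its lowest located minimum, by 0.6 kcal/mol: the two values count as about the same. For a second solvent, going from the gas phase to a conductor-like polarizable continuum model of toluene at B3LYP-D3(BJ)/def2-SVP, in electronic energy, moves the barrier, counted from the reactant at its lowest located minimum, by 0.1 kcal/mol: the two values count as about the same, and going from the gas phase to the SMD (solvation model based on density) continuum model of toluene at B3LYP-D3(BJ)/def2-SVP, in electronic energy, moves the barrier, counted from the reactant at its lowest located minimum, by 0.6 kcal/mol: the two values count as about the same.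

Where does the step lead? The path ends at the ring `CCc1cn(CC)nn1`. The step shows a -25.1 kcal/mol reaction energy in electronic energy between the minima at the two ends of the path at B3LYP-D3(BJ)/def2-SVP in the gas phase. The step has a -29.6 kcal/mol reaction energy in electronic energy between the minima at the two ends of the path at ωB97M-V/def2-TZVP//B3LYP-D3(BJ)/def2-SVP in the gas phase.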